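Let us start with what sits on the reacting atoms, and you can read all of it from the drawing: `[CH:4]#[CH:9].C1CC(O[BH:3]OC2CCC2)C1>>C1CC(O[B:3](OC2CCC2)[CH:4]=[CH2:9])C1`. What does the boron carry? In `[BH:3](OC1CCC1)OC1CCC1`, B3 has three neighbours: H3 and two oxygen atoms. Each of those oxygens is bonded to a carbon of a ring of four carbons. And the other partner? In `[CH:4]#[CH:9]`, C4 and C9 are joined by a triple bond, and each of them bears one hydrogen. That is all you find on those two carbons: the oxygens and their rings stand on the boron side alone.

The step drawn here, read from left to right, is a hydroboration of an alkyne by a free monomeric borane, boron and hydrogen adding to one side over four centres.

Now walk through it atom by atom. Which bonds must change? Two bonds form, C4-B3 and C9-H3, and one breaks, B3-H3. So H3 leaves boron and ends up on C9, while C4 takes its place on boron. Which carbon takes the boron? The two ends of the alkyne are drawn alike, so the labels alone tell them apart: the drawing puts boron on C4 and the former H3 on C9.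

Now look at the product, `[CH2:9]=[CH:4][B:3](OC1CCC1)OC1CCC1`. B3 again has three neighbours: C4 and the same two oxygens. C4 bears boron, one hydrogen and C9. C9 bears two hydrogens, the former H3 and the one it already carried, so it is a methylene end. C4-C9, a triple bond in the alkyne, is drawn as a double bond here. Both rings of four carbons come through untouched, and each oxygen stays bonded to its ring and to boron. How many molecules come out? One: every atom of the alkyne and of the borane stands in it.

So you have three bonds to watch as the two partners pass over the saddle point. How far have C4-B3, C9-H3 and B3-H3 come when the path reaches it, and where does that place this step among others of its kind?

Energies are electronic, at B3LYP-D3(BJ)/def2-SVP in the gas phase, counted from the complex of the two partners; how far a bond has come means the share made of its change in Wiberg bond order between the path's two ends. The step has a barrier of 35.7 kcal/mol and a reaction energy of -49.4 kcal/mol. The saddle point has C4-B3 at 1.79 Å (bond order 0.52), C9-H3 at 1.73 Å (bond order 0.17) and B3-H3 at 1.27 Å (bond order 0.69). The 92 steps of its class, computed alike, have a median of 28% for how far the three forming and breaking bonds have come at the saddle point, and eight of ten lie between 21% and 34%; here it is 33% on the mean: this step lies at the upper edge of that span, within a point of its end. Up to a reaction energy of -48.9 kcal/mol, their median, these steps make up the more downhill half, with saddle points at a median of 26%; the other half at 29%: 3 points apart, the more downhill half the less far along, but step by step the tie is weak (a correlation of +0.27 between reaction energy and progress; under +0.50): in this class the two halves do not part clearly; this step is of the more downhill half. Beside two other classes computed alike, from the most downhill on, each with its median reaction energy and the median of how far the bonds have come at its saddle points: this step's class, 92 steps: -48.9 kcal/mol, 28%; a 1,3-dipolar cycloaddition of a nitrone to an alkene, 407 steps: -20.2 kcal/mol, 39%; a 1,5-shift of an acyl group between the two oxygens of an enol ester of a 1,3-dicarbonyl compound, 213 steps: +0.2 kcal/mol, 50%. Eight of ten or more of the steps of this step's class keep within 7 points of its median; allow for as much on a next step of the class.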